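`CC[N+:7](=[CH2:4])[O-:2].FC(F)(F)[N:8]=[CH2:6]`

C4-C6 and O2-N8 have to be made in `CC[N+:7](=[CH2:4])[O-:2].FC(F)(F)[N:8]=[CH2:6]>>CC[N:7]1[CH2:4][CH2:6][N:8](C(F)(F)F)[O:2]1`, and the drawing shows no bond that has to be broken outright.

The step drawn here, read from left to right, is a 1,3-dipolar cycloaddition of a nitrone to an imine. This way round is one of two ways in which these two partners could add; calculation alone does not settle which way such partners take in an experiment.

What are the two molecules? The nitrone `CC[N+:7](=[CH2:4])[O-:2]` has a positive formal charge on N7, which bears an ethyl group. C4 is a methylene end double-bonded to N7, and O2 is an oxygen single-bonded to N7 with a negative formal charge. The imine `FC(F)(F)[N:8]=[CH2:6]` has a methylene end, C6, double-bonded to N8, and N8 bears the trifluoromethyl group.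

What becomes of the two double bonds? C4-N7 drops to a single bond, and C6-N8 drops to a single bond.

What does the product look like? In `CC[N:7]1[CH2:4][CH2:6][N:8](C(F)(F)F)[O:2]1` the atoms N7, C4, C6, N8 and O2 make up a ring of five atoms, with O2 bonded to both nitrogens. N7 has three single bonds, to the ethyl group, C4 and O2, and carries no formal charge. N8 has three single bonds, to the trifluoromethyl group, C6 and O2.

The level is B3LYP-D3(BJ)/def2-SVP throughout, and the kind of energy is electronic; every structure stays as optimised in the gas phase; a solvent model changes the energy alone; the zero of every barrier is the separated molecules. The barrier of this step is 6.3 kcal/mol in a conductor-like polarizable continuum model of acetonitrile, 3.9 kcal/mol in the SMD (solvation model based on density) continuum model of acetonitrile: the change of model shifts the barrier by -2.4 kcal/mol. In the class as counted, 65 steps, the barrier shifts by a median of -1.1 kcal/mol, in eight of ten steps by -1.7 kcal/mol to -0.6 kcal/mol; this step, itself not counted, lies below that span; most steps with a note of their own were left out of such counts, and so was this one. Turning to a further step of this class, take 1.1 kcal/mol off its barrier in the conductor-like model of acetonitrile to estimate the one in the SMD model of acetonitrile, the margin being 0.6 kcal/mol (so far does the span reach from its median); the margin is as wide as the shift scatters in the class and says nothing of a model's accuracy; more than half of the median shift is margin here (0.6 kcal/mol of 1.1 kcal/mol): the direction carries to a further step, the size much less so. With this step's own numbers the rule reads 6.3 kcal/mol less 1.1 kcal/mol, or 5.2 kcal/mol; the barrier computed in the SMD model of acetonitrile is 3.9 kcal/mol; the two lie 1.3 kcal/mol apart, outside the margin; had nothing been taken off, 2.4 kcal/mol would lie between the two.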